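The bonds to be made and broken can be read from `CN(C)[C@@H]1[C@@H](C=O)[C@@H:5]2[N:1]=[N:9][C@H:8]1[CH:2]=[N:7]2>>CN(C)[C@@H]1[C@@H](C=O)[CH:5]=[N:7][CH:2]=[CH:8]1.[N:9]#[N:1]`. C8-N9 and N1-C5 break, and no two atoms that were apart become joined. Among the bonds that stay, N9-N1 rises to a triple bond, C5-N7 rises to a double bond, C8-C2 rises to a double bond, and N7-C2 drops to a single bond.

What does the reactant look like? In `CN(C)[C@@H]1[C@@H](C=O)[C@H:5]2[N:7]=[CH:2][C@@H:8]1[N:9]=[N:1]2`, C5 and C8 are the bridgeheads. One bridge is the doubly bonded pair N1 and N9, and a second is the doubly bonded pair N7 and C2. The third bridge is a pair of ring carbons: the one bonded to C5 bears the formyl group, and the one bonded to C8 bears the dimethylamino group. Each ring of this skeleton counts six atoms. Loss of the bridge of N1 and N9 leaves `CN(C)[C@H]1C=CN=C[C@@H]1C=O` and `N#N`. The step drawn here, read from left to right, is a retro-Diels-Alder loss of dinitrogen from the bridged adduct of an azine and an alkene or allene.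

How high is the saddle point on this path, from where is that height counted, and what happens to the number when the level of theory changes?

A height needs a reference. Unless something else is named, an energy here is an electronic energy at ωB97M-V/def2-TZVP on geometries from B3LYP-D3(BJ)/def2-SVP in the gas phase and a barrier is counted from the reactant at its lowest located minimum. The step faces a 13.0 kcal/mol barrier above the reactant at its lowest located minimum, in electronic energy at ωB97M-V/def2-TZVP//B3LYP-D3(BJ)/def2-SVP in the gas phase.

Where does the count begin? One molecule enters the step, so there is no pair of partners to separate. The minimum at the reactant end of the path is a starting point of its own. Counted from there, the same saddle point has a 12.7 kcal/mol barrier above the minimum at the reactant end of the path, in electronic energy at ωB97M-V/def2-TZVP//B3LYP-D3(BJ)/def2-SVP in the gas phase.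

What does the level of theory do when the geometries stay fixed? With the saddle point and the minima on both sides kept as optimised at B3LYP-D3(BJ)/def2-SVP, the barrier in electronic energy above the reactant at its lowest located minimum in the gas phase comes to 9.6 kcal/mol at B3LYP-D3(BJ)/def2-SVP, 13.6 kcal/mol at PBE0-D3(BJ)/def2-SVP, 12.7 kcal/mol at PBE0-D3(BJ)/def2-TZVP, 13.3 kcal/mol at ωB97X-D/def2-TZVP and 13.0 kcal/mol at ωB97M-V/def2-TZVP.

Each shift can be set against the level that produced the geometries. For the first comparison, going from B3LYP-D3(BJ)/def2-SVP to PBE0-D3(BJ)/def2-SVP//B3LYP-D3(BJ)/def2-SVP, in electronic energy in the gas phase, raises the barrier, counted from the reactant at its lowest located minimum, by 4.0 kcal/mol. For the second, going from B3LYP-D3(BJ)/def2-SVP to PBE0-D3(BJ)/def2-TZVP//B3LYP-D3(BJ)/def2-SVP, in electronic energy in the gas phase, raises the barrier, counted from the reactant at its lowest located minimum, by 3.1 kcal/mol. For the third, going from B3LYP-D3(BJ)/def2-SVP to ωB97X-D/def2-TZVP//B3LYP-D3(BJ)/def2-SVP, in electronic energy in the gas phase, raises the barrier, counted from the reactant at its lowest located minimum, by 3.7 kcal/mol.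

Where does the step lead? The path runs on to the monocyclic ring and dinitrogen. The step has a reaction energy of -32.3 kcal/mol between the minima at the two ends of the path, in electronic energy at B3LYP-D3(BJ)/def2-SVP in the gas phase. It closes with a reaction energy of -34.5 kcal/mol between the minima at the two ends of the path, in electronic energy at ωB97M-V/def2-TZVP//B3LYP-D3(BJ)/def2-SVP in the gas phase.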